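Where does the boron go in this step, and how high is its barrier?

Start with the groups that sit on the reacting atoms in the step as drawn: `CO[B:8](OC)[CH2:7]/[CH:6]=[CH:2]/Oc1ccccc1>>CO[B:8](OC)[C@@H:2](Oc1ccccc1)[CH:6]=[CH2:7]`. On the left, boron B8 carries two methoxy groups and one carbon, the methylene carbon C7. C7 is joined by a single bond to C6, and C6 is joined by a double bond to C2. C6 carries one hydrogen. C2 carries one hydrogen and the oxygen of a phenoxy group, so that group stands at the other end of the three-carbon chain from the boron. The double bond is drawn as the E isomer, with C7 and the phenoxy oxygen on opposite sides.

The step drawn here, read from left to right, is a 1,3-borotropic shift of an allylboron compound.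

One molecule goes in and one isomer of it comes out. Boron is the atom that changes its carbon partner, and it takes its two methoxy groups with it. B8-C2 forms and B8-C7 breaks. C7-C6 rises to a double bond, and C6-C2 drops to a single bond. No hydrogen changes its carbon: C7 carries two on each side of the arrow, while C6 and C2 carry one each. The phenoxy oxygen stays on C2, and the phenyl ring has no bond that changes.

What is new in the product is a terminal vinyl group, made of C6 and C7, with C7 now a methylene end that carries no boron. C2 now bears boron, the phenoxy oxygen, C6 and a hydrogen, four different groups, and it is drawn as a stereocentre with a defined configuration.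

Barriers from the reactant at its lowest located minimum, in electronic energy, in the gas phase, on geometries optimised at B3LYP-D3(BJ)/def2-SVP.

From M06-2X/def2-TZVP to ωB97M-V/def2-TZVP this step's barrier goes from 40.0 kcal/mol to 41.6 kcal/mol: by +1.6 kcal/mol.

The class's own record, 49 steps computed alike: a median move of +1.6 kcal/mol, eight of ten from +1.3 kcal/mol to +1.7 kcal/mol: this step lies inside that span.

What to allow for on a next step of this class computed alike: 0.3 kcal/mol around the barrier at M06-2X/def2-TZVP with the class's median added, as in eight of ten or more of these steps.

On this step itself 40.0 kcal/mol with the median added gives 41.6 kcal/mol, 0.0 kcal/mol from the 41.6 kcal/mol at ωB97M-V/def2-TZVP: within that allowance; with nothing added the two barriers lie 1.6 kcal/mol apart; this step is itself among the 49 steps counted.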